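`[Cl:7][C:6][Cl:3].COC(=O)OC(C)(C)[C:1]#[CH:4]`

Look at what stays the same in both reactions. The carbene `[Cl:7][C:6][Cl:3]` carries two chlorine atoms on C6, and its partner is a terminal alkyne with C4 at the open end and C1 inside, bound to a carbon that bears two methyl groups. You can read one member in full, with labels on the reacting atoms: `[Cl:7][C:6][Cl:3].COC(=O)OC(C)(C)[C:1]#[CH:4]>>COC(=O)OC(C)(C)[C:1]1=[CH:4][C:6]1([Cl:7])[Cl:3]`. C6 forms a new bond to C4 and a new bond to C1. The product `COC(=O)OC(C)(C)C1=CC1(Cl)Cl` holds a three-membered ring.

What is changed? One group, on the carbon next to C1. In `[CH:4]#[C:1]C(C)(C)OC(=O)OC` that group is methoxycarbonyloxy, joined through oxygen, and in `[CH:4]#[C:1]C(C)(C)CC(C)C` it is isobutyl, joined through carbon. The change sits on neither C1 nor C4: it stands one atom off a carbon that gains a bond. What does that do to the barrier? And does it reach C6-C1, on the side of the group, or C6-C4, at the open end of the alkyne?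

Take the energies now: the level is ωB97M-V/def2-TZVP//B3LYP-D3(BJ)/def2-SVP in the gas phase, the energies are given in electronic energy and a barrier is counted from the separated molecules, unless something else is named. Here is the barrier itself. Going from the methoxycarbonyloxy member to the isobutyl member lowers the barrier in electronic energy above the separated molecules at ωB97M-V/def2-TZVP//B3LYP-D3(BJ)/def2-SVP in the gas phase by 1.4 kcal/mol, from 3.0 kcal/mol to 1.6 kcal/mol.

Next come the transition states, one bond at a time. For how far a bond has come, by bond order is meant the Wiberg bond order in the IAO basis, at B3LYP-D3(BJ)/def2-SVP. Begin on the side of the changed group with C6-C1: what is its distance, and what shares of their bond-order change have the two new bonds made? The two members are about the same in the C6-C1 distance, the share of its change in bond order that C6-C4 has made and the share of its change in bond order that C6-C1 has made, all at the transition state. Then go to C6-C4, at the open end. What do you find there? C6-C4 at the transition state of the methoxycarbonyloxy member, 2.61 Å, is longer than that bond at the transition state of the isobutyl member, 2.55 Å.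

Inside each member, how do the two new bonds stand? C6-C1 at the transition state of the methoxycarbonyloxy member, 2.18 Å, is shorter than C6-C4, 2.61 Å, and C6-C1 at the transition state of the isobutyl member, 2.19 Å, is shorter than C6-C4, 2.55 Å. How far has each come in that second member? At the transition state of the isobutyl member, C6-C1 and C6-C4 are about equally far along. And where on the path do you find the two saddle points? The transition state is early in both members.

Where does the step end? The reaction energy in electronic energy between the separate, relaxed molecules of the two sides at ωB97M-V/def2-TZVP//B3LYP-D3(BJ)/def2-SVP in the gas phase for the methoxycarbonyloxy member, -69.2 kcal/mol, and that for the isobutyl member, -69.0 kcal/mol, are about the same.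

Finally, set the barriers you began with beside this one: the barrier in electronic energy above the separated molecules at B3LYP-D3(BJ)/def2-SVP in the gas phase for the isobutyl member, -3.7 kcal/mol, is lower than that for the methoxycarbonyloxy member, -1.9 kcal/mol.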